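Which bonds change in the step `C[C:1](C)=[O+:8][O-:2].CC1([OH:4])CCCC1>>CC1([O:4][C:1](C)(C)[O:8][OH:2])CCCC1`, how far have they come at the transition state, and how high is its barrier?

C1-O4 forms, O2-H4 forms and O4-H4 breaks, and C1-O8 drops to a single bond. The step drawn here, read from left to right, is an addition of the O-H bond of a single water or alcohol molecule across a carbonyl oxide, computed in the gas phase. Partner A is `C[C:1](C)=[O+:8][O-:2]`, which bears C1, O2 and O8, and partner B is `CC1([OH:4])CCCC1`, which bears O4 and H4. In partner A, C1 bears two methyl groups, O8 carries a formal positive charge and O2 a formal negative charge. Partner B has a five-membered carbon ring, and the ring carbon that holds the hydroxyl group also holds a methyl group. So H4 has to pass from O4 to O2, and O4 has to end on C1. Two questions are open: does the path pass through an intermediate, and where between reactants and product does the transition state stand?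

The path has a single stage. The saddle point has a single imaginary frequency of 425i cm-1 and 1.99 Å for C1-O4 and 1.42 Å for O2-H4 and 1.09 Å for O4-H4 at the transition state. How far has each bond travelled? The bond orders are of Wiberg's kind, in the IAO basis and the charges are IAO charges, at B3LYP-D3(BJ)/def2-SVP. C1-O4 has covered 35% of the way to its product bond order at the transition state. O2-H4 has covered 26% of the way to its product bond order, and O4-H4 has covered 25% of the way to its product bond order. Do the two bonds at H4 move as a pair? Along the path O2-H4 and O4-H4 change together, and O2-H4 and O4-H4 are about equally far along at the transition state. On average the three forming and breaking bonds stand at 29% of their change in bond order at the transition state. This is an early transition state. And the carbon-oxygen bond that is drawn double in partner A? The optimised structure has C1-O8 with a bond order of 1.32 at the transition state.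

Which atoms see their charge shift as the new bonds take shape? The calculation places a charge of -0.58 e on O4 at the reactant end of the path and a charge of -0.49 e on O4 at the transition state. Across the new bond sit a charge of 0.36 e on C1 at the reactant end of the path and a charge of 0.41 e on C1 at the transition state.

Now the height of the step. The level is B3LYP-D3(BJ)/def2-TZVP//B3LYP-D3(BJ)/def2-SVP in the gas phase, the energies are given in electronic energy and a barrier is counted from the separated molecules, unless something else is named. The climb comes to a barrier of 0.8 kcal/mol at B3LYP-D3(BJ)/def2-TZVP//B3LYP-D3(BJ)/def2-SVP in the gas phase, in electronic energy, above the separated molecules. The second reference point is the complex, and from there the calculation gives a barrier of 12.6 kcal/mol at B3LYP-D3(BJ)/def2-TZVP//B3LYP-D3(BJ)/def2-SVP in the gas phase, in electronic energy, above the complex of the two partners. What does it cost to bend each partner into shape? The electronic distortion energy of partner B at B3LYP-D3(BJ)/def2-SVP in the gas phase, 9.3 kcal/mol, is smaller than that of partner A, 20.1 kcal/mol. Opposite these costs stands an electronic interaction energy of -35.1 kcal/mol between the two distorted partners at the transition state at B3LYP-D3(BJ)/def2-SVP in the gas phase. Where does the step end? The calculation closes it with a -30.8 kcal/mol reaction energy at B3LYP-D3(BJ)/def2-TZVP//B3LYP-D3(BJ)/def2-SVP in the gas phase, in electronic energy, between the separate, relaxed molecules of the two sides. For steps of this kind the more reliable ωB97M-V/def2-TZVP puts the reaction energy about 8 kcal/mol lower than B3LYP-D3(BJ)/def2-TZVP does, which would make it about -39 kcal/mol for this step.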